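Which bonds get made and which get broken, by label, in `C/[C:2](C1OCCO1)=[S+:7]\[O-:6].COC(=O)[CH:4]=[CH2:3]>>COC(=O)[C@H:4]1[O:6][S:7][C@@:2](C)(C2OCCO2)[CH2:3]1`?

The step drawn here, read from left to right, is a 1,3-dipolar cycloaddition of a sulfine (a thiocarbonyl oxide) to an alkene.

Two bonds form: C2-C3 and O6-C4. No bond breaks outright, since every pair of atoms joined on the left stays joined on the right. C2-S7 drops to a single bond, and C3-C4 drops to a single bond. S7-O6 is drawn as a single bond on both sides.

Now the groups at the reacting atoms. The sulfine `C/[C:2](=[S+:7]\[O-:6])C1OCCO1` carries the formal charges, plus on S7 and minus on O6. Its carbon, C2, has no hydrogen. It bears a methyl group and a five-membered ring with two oxygens, attached through the ring carbon that sits between those two oxygens. That ring carbon is therefore right next to the reacting centre. The alkene `[CH2:3]=[CH:4]C(=O)OC` has two different ends. C3 is a bare methylene end with no substituent. C4 carries one hydrogen and the methyl ester group, with the carbonyl carbon bonded straight to C4.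

So the pairing is this: C2-C3 joins the sulfine carbon to the methylene end, and O6-C4 joins the sulfine oxygen to the carbon with the ester group. Walking round the product `COC(=O)[C@@H:4]1[CH2:3][C@:2](C)(C2OCCO2)[S:7][O:6]1`, C2 goes to C3, C3 to C4, C4 to O6, O6 to S7, and S7 back to C2, which closes one ring. The formal charges are gone in the drawing, and S7 has just two neighbours, C2 and O6. C2 now holds four non-hydrogen neighbours: the methyl group, the ring with two oxygens, S7 and C3. C4 holds its hydrogen, the ester group, O6 and C3. Both are drawn as stereocentres. The methyl ester and the ring with two oxygens come through as they went in, and none of their bonds is among those that change.

At the saddle point the reacting atoms form a ring of five atoms, and the shape is endo, with the ester carbonyl group s-cis to the reacting C3-C4 double bond. A path was followed from that point down to both ends. What I want to remember: how far have C2-C3 and O6-C4 come at the top of that path, and where does this step stand among its like?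

At B3LYP-D3(BJ)/def2-SVP in the gas phase: electronic energies, counted from the complex of the two partners; a bond's progress is the share made of its change in Wiberg bond order between the path's two ends.

19.3 kcal/mol up to the saddle point, -30.2 kcal/mol from end to end of the path.

The saddle point in numbers: C2-C3 2.11 Å (bond order 0.46) and O6-C4 2.27 Å (bond order 0.25).

36%: so far, on the mean, the two forming bonds have come at the saddle point; over 299 steps of the class, computed alike, the median is 37%, and the middle eight tenths run from 33% to 39%: this step lies inside that span.

Halved at the median of their reaction energies, -30.6 kcal/mol, these steps show a median of 36% at the saddle points of the more downhill half and of 38% in the other half: in this class the bonds have come less far at the saddle points of the more downhill steps; this step is of the less downhill half.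

Its class beside two others computed alike, in the order of their median reaction energies; each gives that median and the median of how far the bonds have come at the saddle points: an addition of a singlet carbene to an alkyne (a cyclopropene forms), 45 steps: -66.8 kcal/mol, 26%; this step's class, 299 steps: -30.6 kcal/mol, 37%; a [2+2] cycloreversion of a beta-lactone to a ketene and a carbonyl compound, 143 steps: +25.4 kcal/mol, 62%. Oxidised sulfur needs a larger basis than def2-SVP. With the geometries unchanged, a better level, ωB97M-V/def2-TZVP, gives this step a barrier of 26.9 kcal/mol and a reaction energy of -27.0 kcal/mol. At ωB97M-V/def2-TZVP the median reaction energy for this step's class would be about -27 kcal/mol in place of -30.6 kcal/mol.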